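The forecaster could see the two structures and the bonds that change. It could see no number from the calculation: no energy, no length, no bond order. I stand where it stood and read the drawing step by step.

Here is the drawing: `[CH2:4]=[O+:7][O-:6].CC(C)(C)OC(=O)[CH:2]=[CH2:9]>>CC(C)(C)OC(=O)[C@H:2]1[O:6][O:7][CH2:4][CH2:9]1`.

The step drawn here, read from left to right, is a 1,3-dipolar cycloaddition of a carbonyl oxide to an alkene.

Partner A is `[CH2:4]=[O+:7][O-:6]`, which bears C4, O6 and O7, and partner B is `[CH2:9]=[CH:2]C(=O)OC(C)(C)C`, which bears C2 and C9.

I take the atoms one at a time. In partner A, O7 sits between C4 and O6. In partner B, C9 is the terminal carbon of the double bond, and C2 carries the ester group. The product `CC(C)(C)OC(=O)[C@@H:2]1[CH2:9][CH2:4][O:7][O:6]1` has a five-membered ring with two neighbouring oxygens. Two bonds form: C4-C9 and O6-C2. C4-O7 drops to a single bond. C9-C2 drops to a single bond. That much is certain from the structures alone, and I commit to it.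

Now the reasoning that came from those structures. The forecaster thought additions of a carbonyl oxide would be intrinsically easy, with a small gap between the frontier orbitals. It reasoned that the ester group on C2 would lower the orbitals of the alkene further and keep the interaction strong. The forecaster expected a low barrier above the complex.

Next, the lengths. The forecaster reasoned that C4 would be the electrophilic end of the carbonyl oxide. It reasoned that C9 would carry the largest orbital coefficient of the alkene. It expected C4-C9 to be the shorter of the two forming bonds. It expected O6-C2, at the substituted carbon, to stay longer. The forecaster concluded that both distances would remain long.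

Last, the look of the transition state. The forecaster expected a very exothermic ring closure with a low barrier. The forecaster concluded that the transition state would lie early.

That is the whole forecast, and I leave it there. Now I turn to the calculation, and one convention has to come before any energy. Barriers are counted from the complex of the two partners; unless something else is named they are given in free energy (harmonic, 1 atm), in the gas phase, at ωB97M-V/def2-TZVP//B3LYP-D3(BJ)/def2-SVP.

How high is the climb? The barrier in free energy (harmonic, 1 atm) above the complex of the two partners in the gas phase, always with the saddle point and the minima on both sides as optimised at B3LYP-D3(BJ)/def2-SVP, comes to 2.5 kcal/mol at B3LYP-D3(BJ)/def2-SVP, 2.9 kcal/mol at B3LYP-D3(BJ)/def2-TZVP, 4.3 kcal/mol at M06-2X/6-311+G(d,p), 3.8 kcal/mol at ωB97X-D/def2-SVP and 3.6 kcal/mol at ωB97M-V/def2-TZVP. The blind forecast of 10.0 kcal/mol for the barrier in free energy (harmonic, 1 atm) above the complex of the two partners at ωB97M-V/def2-TZVP//B3LYP-D3(BJ)/def2-SVP in the gas phase came out 6.4 kcal/mol too high.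

Where does the path end? The closed ring lies at a reaction energy of -54.5 kcal/mol in free energy (harmonic, 1 atm) between the minima at the two ends of the path at ωB97M-V/def2-TZVP//B3LYP-D3(BJ)/def2-SVP in the gas phase.

I want the frontier orbitals of the two partners next. The gap from the HOMO of partner A to the LUMO of partner B at B3LYP-D3(BJ)/def2-SVP, 5.4 eV, is larger than the gap from the HOMO of partner B to the LUMO of partner A at B3LYP-D3(BJ)/def2-SVP, 4.8 eV.

Then the price of reshaping each molecule. The path spends 3.0 kcal/mol of electronic energy to distort partner A into its transition-state shape at B3LYP-D3(BJ)/def2-SVP in the gas phase. It also spends 2.1 kcal/mol of electronic energy to distort partner B into its transition-state shape at B3LYP-D3(BJ)/def2-SVP in the gas phase. Next comes an electronic interaction energy of -16.0 kcal/mol between the two distorted partners at the transition state at B3LYP-D3(BJ)/def2-SVP in the gas phase.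

Now the geometry of the saddle point itself. The calculated structure is the exo, s-cis form: the carbonyl oxygen of the group on C2 stands on the same side of its bond to C2 as the double bond C9-C2.

I take the carbon-carbon bond. The optimised structure has C4-C9 measuring 2.40 Å at the transition state. The forecast of 2.20 Å for C4-C9 came out 0.20 Å too short. The finished ring has C4-C9 measuring 1.53 Å at the product end of the path.

On to the oxygen-carbon bond. The optimised structure has O6-C2 measuring 2.41 Å at the transition state. The forecast of 2.40 Å for O6-C2 came out 0.01 Å too short, which counts as a hit. The finished ring has O6-C2 measuring 1.44 Å at the product end of the path.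

Lengths alone leave me short of the electrons, so I go to bond orders. The bond orders are of Wiberg's kind, in the IAO basis and the charges are IAO charges, at B3LYP-D3(BJ)/def2-SVP. The two new bonds carry a C4-C9 bond order of 0.22 at the transition state and an O6-C2 bond order of 0.16. The two drawn double bonds carry a C4-O7 bond order of 1.44 and a C9-C2 bond order of 1.70.

How far along is the step at its saddle point? C4-C9 has covered 19% of the way to its product bond order. O6-C2 has covered 14% of the way to its product bond order. On average the two forming bonds stand at 16% of their change in bond order. The calculation also has a synchronicity of 0.85 at the transition state.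

The blind forecast that the transition state would be early holds: this is an early transition state.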